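`C[Si](C)(C)[C:6]1=[CH:2]C[CH:1]=[CH:3]1.FC[CH:5]=[O:4]`

How high is the barrier of this step, and what does the number depend on?

The trimethylsilyl group sits on C6 of the five-membered ring, right next to C2, and the fluoromethyl group sits on the aldehyde carbon C5: `C[Si](C)(C)[C:6]1=[CH:2]C[CH:1]=[CH:3]1.FC[CH:5]=[O:4]>>C[Si](C)(C)[C:6]1=[CH:3][C@H:1]2C[C@@H:2]1[O:4][C@@H:5]2CF`.

As drawn, from left to right, this step is a hetero-Diels-Alder reaction of a diene with a heterodienophile.

C1-C5 forms and C2-O4 forms. C3-C6 rises to a double bond. C1-C3 drops to a single bond, C6-C2 drops to a single bond and C5-O4 drops to a single bond.

Now look at this the way a forecaster did, from the structures alone. The forecaster reasoned that the ring would lock the diene in the shape it needs and spare a conformational penalty. The forecaster reasoned that the fluoromethyl group would make the carbonyl a somewhat better acceptor than a plain aldehyde. The forecaster argued that a carbonyl partner would still be poorer than an alkene, and it expected that to decide the height of the barrier. The forecaster expected the trade of a carbon-oxygen and a carbon-carbon pi bond for two new single bonds to run moderately downhill, but it expected less gain than in an all-carbon cycloaddition.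

Now for the height itself. Energies are given in electronic energy at ωB97M-V/def2-TZVP//B3LYP-D3(BJ)/def2-SVP in the gas phase and a barrier is counted from the separated molecules, unless something else is named. The transition state computed for this step is the exo one; the endo one lies lower in energy. The calculation arrives at a barrier of 17.0 kcal/mol in electronic energy above the separated molecules at ωB97M-V/def2-TZVP//B3LYP-D3(BJ)/def2-SVP in the gas phase. The blind forecast of 23.0 kcal/mol for the barrier in electronic energy above the separated molecules at ωB97M-V/def2-TZVP//B3LYP-D3(BJ)/def2-SVP in the gas phase proved 6.0 kcal/mol too high.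

That count begins with the two molecules apart. A second starting point is the complex that the two partners form. The same saddle point then stands at a barrier of 23.1 kcal/mol in electronic energy above the complex of the two partners at ωB97M-V/def2-TZVP//B3LYP-D3(BJ)/def2-SVP in the gas phase. Counted from the complex of the two partners the barrier in electronic energy at B3LYP-D3(BJ)/def2-SVP in the gas phase is 10.0 kcal/mol higher than counted from the separated molecules. The depth of the complex is no sharp number here: in a double-zeta basis close partners borrow each other's basis functions, and that lowers both the complex and the transition state by a few kcal/mol against the separated molecules.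

Now hold the geometries fixed and change the level. On the geometries optimised at B3LYP-D3(BJ)/def2-SVP, the saddle point's and those of the minima on both sides, the barrier in electronic energy above the separated molecules in the gas phase comes to 12.2 kcal/mol at B3LYP-D3(BJ)/def2-SVP, 11.1 kcal/mol at B3LYP-D3(BJ)/6-31G(d), 9.5 kcal/mol at PBE0-D3(BJ)/def2-SVP and 17.0 kcal/mol at ωB97M-V/def2-TZVP. Taking the shifts one at a time, set against B3LYP-D3(BJ)/def2-SVP, B3LYP-D3(BJ)/6-31G(d)//B3LYP-D3(BJ)/def2-SVP lowers the barrier, counted from the separated molecules, by 1.1 kcal/mol; both barriers are in electronic energy in the gas phase. The other shift has the same form: set against B3LYP-D3(BJ)/def2-SVP, PBE0-D3(BJ)/def2-SVP//B3LYP-D3(BJ)/def2-SVP lowers the barrier, counted from the separated molecules, by 2.7 kcal/mol; both barriers are in electronic energy in the gas phase.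

Last comes where the step leads, the bicyclic product `C[Si](C)(C)C1=C[C@H]2C[C@@H]1O[C@@H]2CF`. The path ends with a -10.4 kcal/mol reaction energy in electronic energy between the minima at the two ends of the path at ωB97M-V/def2-TZVP//B3LYP-D3(BJ)/def2-SVP in the gas phase. The same path shows a -4.9 kcal/mol reaction energy in electronic energy between the minima at the two ends of the path at B3LYP-D3(BJ)/def2-SVP in the gas phase. The step has a -16.5 kcal/mol reaction energy in electronic energy between the separate, relaxed molecules of the two sides at ωB97M-V/def2-TZVP//B3LYP-D3(BJ)/def2-SVP in the gas phase. The blind forecast of -13.0 kcal/mol for the reaction energy in electronic energy between the separate, relaxed molecules of the two sides at ωB97M-V/def2-TZVP//B3LYP-D3(BJ)/def2-SVP in the gas phase proved 3.5 kcal/mol too high.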